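At the reactant end there are two separate molecules, and every bond is still as drawn. One is `COC(=O)[N-:5][N+:2](C)=[CH2:3]`. Its reacting chain runs over three atoms: the methylene carbon C3, doubly bonded to the positively charged N2, which bears a methyl group, and then N5, which has the negative formal charge and carries the methyl carbamate group. The other molecule is the alkyne `CC[C:8]#[C:1]C`, with a methyl group on C1 and an ethyl group on C8.

The product is `CC[C:8]1=[C:1](C)[CH2:3][N:2](C)[N:5]1C(=O)OC`, a five-membered ring made of C3, N2, N5, C8 and C1. Reading the two drawings side by side gives the list of changes. C3-C1 forms. N5-C8 forms. C3-N2 drops to a single bond, and both formal charges are gone. C1-C8 goes from a triple bond to the double bond that stays in the ring. The way the partners are joined puts the ethyl-bearing carbon next to the carbamate nitrogen and the methyl-bearing carbon next to the methylene group.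

That leaves the questions a drawing cannot answer. How high is the top of the path? Where along the bond changes does it lie? What do the two new bonds look like at a point on the way up, and what do they look like at the product end?

Two conventions come in here. For the energies, unless something else is named, an energy here is an electronic energy at B3LYP-D3(BJ)/def2-SVP in the gas phase, and a barrier is counted from the complex of the two partners. For the bonds, bond orders are Wiberg bond orders in the IAO basis.

The thing to watch on the way up is the pair of gaps between the two molecules, from the methylene carbon to the methyl-bearing alkyne carbon and from the carbamate nitrogen to the ethyl-bearing one. In the calculation, at 25% of the stretch of the path in which the bonds change the electronic energy at B3LYP-D3(BJ)/def2-SVP in the gas phase is 10.4 kcal/mol above the complex of the two partners, with C3-C1 at 2.35 Å (bond order 0.20), N5-C8 at 2.45 Å (0.15).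

Where does the top come? According to the computed path, the transition state lies at 33% of the stretch of the path in which the bonds change. Judged by how far the bond changes have come, the transition state is early. The saddle point stands for a barrier in electronic energy above the complex of the two partners at B3LYP-D3(BJ)/def2-SVP in the gas phase that comes to 11.2 kcal/mol. A single-point energy on the same geometries yields a barrier in electronic energy above the complex of the two partners at ωB97M-V/def2-TZVP//B3LYP-D3(BJ)/def2-SVP in the gas phase that comes to 14.4 kcal/mol.

How are the changes spread over the path? The answer from the calculation is that along the path the bonds change in one stage. For each new bond there is a mark of its own: C3-C1 is half changed at 44% of the stretch of the path in which the bonds change, and N5-C8 is half changed at 60% of that stretch.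

What remains is the product end, where the ring atoms are all joined and the same two contacts can be read as ordinary ring bonds. There, at 99% of the stretch of the path in which the bonds change the electronic energy at B3LYP-D3(BJ)/def2-SVP in the gas phase is 36.4 kcal/mol below the complex of the two partners, with C3-C1 at 1.53 Å (bond order 0.98), N5-C8 at 1.57 Å (0.94).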